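`C/[CH:7]=[CH:9]/[CH:2]=[CH2:1].O=C1OC[CH:5]=[CH:4]1`

Look at the two dienes first. Each runs C7, C9, C2, C1, with a methylene end at C1, and the partner in both reactions is the lactone `O=C1[CH:4]=[CH:5]CO1`, where C4 stands next to the ring's carbonyl carbon. What has been changed? One group on C7: a methyl group in `[CH2:1]=[CH:2]/[CH:9]=[CH:7]/C`, a nitro group in `[CH2:1]=[CH:2]/[CH:9]=[CH:7]/[N+](=O)[O-]`. You will notice that C7 is itself a reacting atom. C7-C5 forms, C1-C4 forms as well, and the reacting atoms make a ring of six atoms, endo in both members.

What would you expect from the structures alone? The forecaster reasoned that the carbonyl would make the lactone double bond poor in electrons and that the diene would supply them. A methyl group on C7 should push density onto the diene and tighten its match with the lactone. A nitro group on the same carbon should drain that density, and two electron-poor partners should pair badly. The forecaster concluded that the methyl member would have the lower barrier, and it also guessed the size of the gap.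

What follows is electronic energy at ωB97M-V/def2-TZVP on geometries from B3LYP-D3(BJ)/def2-SVP in the gas phase wherever nothing else is named, with each barrier counted from the separated molecules. The order of the two members: the blind forecast that the methyl member would have the lower barrier does not hold: the barrier in electronic energy above the separated molecules at ωB97M-V/def2-TZVP//B3LYP-D3(BJ)/def2-SVP in the gas phase for the methyl member, 19.9 kcal/mol, is higher than that for the nitro member, 17.8 kcal/mol. The blind forecast of 4.0 kcal/mol for the gap by which the methyl member would lie below the other, both barriers taken in electronic energy above the separated molecules at ωB97M-V/def2-TZVP//B3LYP-D3(BJ)/def2-SVP in the gas phase, came out 6.1 kcal/mol too large. From one member to the other, the barrier in electronic energy above the separated molecules at ωB97M-V/def2-TZVP//B3LYP-D3(BJ)/def2-SVP in the gas phase of the nitro member lies 2.1 kcal/mol below that of the methyl member.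

Now turn to the two transition states. By bond order is meant the Wiberg bond order in the IAO basis, by charge the IAO charge, at B3LYP-D3(BJ)/def2-SVP. Take the two new bonds, starting with C7-C5, the bond on the carbon that carries the changed group, and set it beside C1-C4. In the nitro case, C7-C5 and C1-C4 are about equally far along at the transition state of the nitro member. How evenly do the bonds change in the two members? The synchronicity at the transition state of the nitro member, 0.99, is larger than that at the transition state of the methyl member, 0.91. Then you can look at both reactions at once: the two members are about the same in the mean share of their change in bond order that the two forming bonds have made, the charge on C7 and the charge on C4, all at the transition state.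

What differs on the other atoms? At the methylene end, the charge on C1 at the transition state of the nitro member, -0.21 e, is more positive than that at the transition state of the methyl member, -0.24 e. On the lactone side, the methyl member shows C5 with a charge of -0.14 e at the transition state of the methyl member, and the nitro member shows C5 with a charge of -0.12 e at the transition state of the nitro member.

Where on the path do the saddle points stand? The transition state is early in both members. And where does the step end? The reaction energy in electronic energy between the separate, relaxed molecules of the two sides at ωB97M-V/def2-TZVP//B3LYP-D3(BJ)/def2-SVP in the gas phase for the methyl member, -40.3 kcal/mol, and that for the nitro member, -41.2 kcal/mol, are about the same. What do you see for the two barriers with the other method? The barrier in electronic energy above the separated molecules at B3LYP-D3(BJ)/def2-SVP in the gas phase for the methyl member, 13.4 kcal/mol, is higher than that for the nitro member, 10.4 kcal/mol.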